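A: To see which bonds are made and broken, take the step as drawn: `C[C:6]#[N+:2][N-:7]/[CH:8]=[N:4]/c1ccccc1>>C[c:6]1[n:2][n:7][cH:8][n:4]1-c1ccccc1`. One new bond closes, C6-N4, and no bond breaks outright.

B: What happens to the bonds next to it in the drawing?

A: C6-N2, triple in the reactant, drops to a double bond. C8-N4 drops to a single bond. N7-C8 rises to a double bond.

B: And the formal charges?

A: The reactant has a plus on N2 and a minus on N7. The product as drawn has neither.

B: What does each atom of the chain carry?

A: C6 bears the methyl group, C8 its hydrogen and N4 the phenyl ring. The chain C6, N2, N7, C8, N4 closes on itself, so the product has a five-membered ring.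

B: How would you class the step?

A: As drawn, from left to right, this step is a ring closure of an N-imidoyl nitrile imine to a 4H-1,2,4-triazole.

B: Where were the structures located?

A: The saddle point and the minima on both sides were optimised at B3LYP-D3(BJ)/def2-SVP in the gas phase. Every other level here is a single point on those geometries.

B: Then two questions stay open. How high is the barrier at that level, and what does each of the others give?

A: Barriers are counted from the reactant at its lowest located minimum; unless something else is named they are given in electronic energy, in the gas phase, at B3LYP-D3(BJ)/def2-SVP. The calculation gives a barrier of 6.0 kcal/mol in electronic energy above the reactant at its lowest located minimum at B3LYP-D3(BJ)/def2-SVP in the gas phase.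

B: And B3LYP/def2-SVP?

A: That single point brings a barrier of 7.3 kcal/mol in electronic energy above the reactant at its lowest located minimum at B3LYP/def2-SVP//B3LYP-D3(BJ)/def2-SVP in the gas phase.

B: Now the other basis set, with B3LYP-D3(BJ)/6-31G(d).

A: Here the step has a barrier of 4.8 kcal/mol in electronic energy above the reactant at its lowest located minimum at B3LYP-D3(BJ)/6-31G(d)//B3LYP-D3(BJ)/def2-SVP in the gas phase.

B: And M06-2X/6-31G(d), on that same basis set?

A: There the step shows a barrier of 6.2 kcal/mol in electronic energy above the reactant at its lowest located minimum at M06-2X/6-31G(d)//B3LYP-D3(BJ)/def2-SVP in the gas phase.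

B: Next, the energy between the two ends of the step. What does each level give?

A: The level of the optimisation brings a reaction energy in electronic energy between the separate, relaxed molecules of the two sides at B3LYP-D3(BJ)/def2-SVP in the gas phase that comes to -49.5 kcal/mol. Next comes a reaction energy in electronic energy between the separate, relaxed molecules of the two sides at B3LYP/def2-SVP//B3LYP-D3(BJ)/def2-SVP in the gas phase that comes to -46.4 kcal/mol. Then there is a reaction energy in electronic energy between the separate, relaxed molecules of the two sides at B3LYP-D3(BJ)/6-31G(d)//B3LYP-D3(BJ)/def2-SVP in the gas phase that comes to -52.1 kcal/mol. The last single point has a reaction energy in electronic energy between the separate, relaxed molecules of the two sides at M06-2X/6-31G(d)//B3LYP-D3(BJ)/def2-SVP in the gas phase that comes to -56.8 kcal/mol.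

B: Back to the barrier. Set each single point beside the geometry's own level, in the same order. Which way does each one go, and by how much?

A: Start with the basis set unchanged. Set against B3LYP-D3(BJ)/def2-SVP, B3LYP/def2-SVP//B3LYP-D3(BJ)/def2-SVP raises the barrier, counted from the reactant at its lowest located minimum, by 1.3 kcal/mol, both in electronic energy in the gas phase.

B: The next one, on the other basis set?

A: Set against B3LYP-D3(BJ)/def2-SVP, B3LYP-D3(BJ)/6-31G(d)//B3LYP-D3(BJ)/def2-SVP lowers the barrier, counted from the reactant at its lowest located minimum, by 1.2 kcal/mol, both in electronic energy in the gas phase.

B: And the last?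

A: Set against B3LYP-D3(BJ)/def2-SVP, M06-2X/6-31G(d)//B3LYP-D3(BJ)/def2-SVP moves the barrier, counted from the reactant at its lowest located minimum, by 0.2 kcal/mol, which counts as about the same, both in electronic energy in the gas phase.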